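In `COC(=O)C[S@@:3](=O)[O:5][CH2:9][CH:6]=[C:8](C)C>>COC(=O)C[S:3](=O)(=[O:5])[C:8](C)(C)[CH:6]=[CH2:9]`, the bond C8-S3 has to form and the bond C9-O5 has to break. The step drawn here, read from left to right, is a [2,3] rearrangement of an allyl sulfinate to an allyl sulfone. In the reactant, S3 is drawn as a stereocentre and bears a doubly bonded oxygen, the singly bonded O5 and a methylene group attached to a methyl ester. O5 links S3 to a three-carbon chain: C9 is a methylene carbon, C6 bears one hydrogen and is double-bonded to C8, and C8 bears two methyl groups. C8 lies two bonds from C9 along this chain. At the saddle point the reacting atoms form a ring of five atoms. In the product, C8-C6 drops to a single bond, while C6-C9 and O5-S3 each rise to a double bond. S3 now bears two doubly bonded oxygens and is attached to C8, a quaternary carbon that carries the two methyl groups and a vinyl group made up of C6 and a terminal C9. Electronic energies in the gas phase, barriers from the reactant at its lowest located minimum; both levels on geometries from B3LYP-D3(BJ)/def2-SVP. This step's barrier is 32.4 kcal/mol at B3LYP/def2-SVP and 31.3 kcal/mol at B3LYP-D3(BJ)/def2-SVP: it moves by -1.1 kcal/mol. The moves of 98 steps computed alike in its class have the median -1.2 kcal/mol; eight of ten are found in the span from -2.2 kcal/mol to +0.3 kcal/mol: this step lies inside that span. In size the class's median move, -1.2 kcal/mol, stays under the allowance, so the allowance matters more; for a next step computed alike expect the barrier at B3LYP-D3(BJ)/def2-SVP within 1.5 kcal/mol of its barrier at B3LYP/def2-SVP plus the class's median: eight of ten or more of the steps counted came within the allowance. This step's own barriers, 32.4 kcal/mol at B3LYP/def2-SVP and 31.3 kcal/mol at B3LYP-D3(BJ)/def2-SVP, differ by 1.1 kcal/mol; with the median added the sum reads 31.2 kcal/mol and misses by 0.1 kcal/mol: within the allowance. This step is not among the 98 steps counted.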